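`CC(=O)[N:4]1[CH:2]=[C:3](C2OCCO2)[CH2:9]1`

Notes to self on one swap: the group on C3 is a 1,3-dioxolan-2-yl group in one member and a tert-butyl group in the other, and everything else is identical. The first member opens as `CC(=O)[N:4]1[CH:2]=[C:3](C2OCCO2)[CH2:9]1>>CC(=O)/[N:4]=[CH:2]/[C:3](C1OCCO1)=[CH2:9]`, and the second as `CC(=O)[N:4]1[CH:2]=[C:3](C(C)(C)C)[CH2:9]1>>CC(=O)/[N:4]=[CH:2]/[C:3](C(C)(C)C)=[CH2:9]`. Reading the drawings: each starts from a four-membered ring of one nitrogen and three carbons, with an acetyl group on the nitrogen. The one bond drawn as breaking is N4-C9. Then N4-C2 rises to a double bond, C3-C9 rises to a double bond, and C2-C3 drops to a single bond. The ring is gone, and an open chain stands in its place.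

Where is the swap relative to all this? The group sits on C3. C3 is in no bond that breaks, and its neighbour C9 is the carbon that gives up N4. The change is therefore next to an atom that loses a bond, and the group's own atoms take no part in the drawn changes.

Open questions for this pair: what happens to the barrier when one group replaces the other? Does the breaking bond look any different at the saddle point? What about the charges at its two ends? And where does each step end?

Barrier comes first. Energies are given in electronic energy at ωB97M-V/def2-TZVP//B3LYP-D3(BJ)/def2-SVP in the gas phase and a barrier is counted from the reactant at its lowest located minimum, unless something else is named. For this swap, going from the 1,3-dioxolan-2-yl member to the tert-butyl member raises the barrier in electronic energy above the reactant at its lowest located minimum at ωB97M-V/def2-TZVP//B3LYP-D3(BJ)/def2-SVP in the gas phase by 1.4 kcal/mol, from 37.6 kcal/mol to 39.0 kcal/mol.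

Now the two saddle points, side by side, starting with N4-C9, the bond beside the group on C3. By bond order is meant the Wiberg bond order in the IAO basis, by charge the IAO charge, at B3LYP-D3(BJ)/def2-SVP. The two members are about the same in the N4-C9 distance, the charge on N4 and the charge on C9, all at the transition state.

Where on the path does each saddle point stand? The transition state is central in both members.

Next, the far end of the path, the open chain, drawn for the first member as `C=C(/C=N/C(C)=O)C1OCCO1`. The reaction energy in electronic energy between the reactant and the product, each at its lowest located minimum at ωB97M-V/def2-TZVP//B3LYP-D3(BJ)/def2-SVP in the gas phase for the 1,3-dioxolan-2-yl member, -10.0 kcal/mol, and that for the tert-butyl member, -9.5 kcal/mol, are about the same.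

Last entry: the two barriers once more. The barrier in electronic energy above the reactant at its lowest located minimum at B3LYP-D3(BJ)/def2-SVP in the gas phase for the tert-butyl member, 37.5 kcal/mol, is higher than that for the 1,3-dioxolan-2-yl member, 36.2 kcal/mol.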